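`COC(OC)/[C:1](=[N:9]\C)[O:4][c:6]1ccccc1`

Keep two bonds in view, C6-N9 and C6-O4, as you read this step: `COC(OC)/[C:1](=[N:9]\C)[O:4][c:6]1ccccc1>>COC(OC)[C:1]([N:9](C)[c:6]1ccccc1)=[O:4]`. The step drawn here, read from left to right, is a Chapman rearrangement. What do you have on the left? One molecule, `C/[N:9]=[C:1](/[O:4][c:6]1ccccc1)C(OC)OC`, a phenyl imidate. C1 is the imidate carbon, with a double bond to N9 and a single bond to O4, and O4 is tied to C6, a carbon of the phenyl ring. What do you have on the right? Again one molecule, `COC(OC)[C:1](=[O:4])[N:9](C)[c:6]1ccccc1`, a tertiary amide, in which N9 is bonded to C1 and to C6, and O4 is bonded to C1 alone. The four labelled atoms C1, O4, C6 and N9 are all you need to track. Which bond is new on the product side? C6-N9, which joins the phenyl ring to nitrogen. Which bond is gone? C6-O4, the link from that ring to oxygen. What about the two bonds at C1? O4-C1 rises to a double bond, and C1-N9 drops to a single bond. What sits at the reacting atoms? An unsubstituted phenyl ring at C6, a methyl group on N9, and on C1 a dimethoxymethyl group, a single carbon bearing two methoxy groups and a hydrogen. Geometries, harmonic frequencies and energies are all computed at B3LYP-D3(BJ)/def2-SVP in the gas phase; the class is one in which one molecule becomes another; each reaction energy is the difference between the reactant and the product, each at its lowest located minimum: what the product side has, less what the reactant side has. This step's reaction energy is -21.5 kcal/mol in electronic energy and -20.9 kcal/mol with zero-point energy: a correction of +0.6 kcal/mol. With the count of molecules unchanged no vibration is won from free motion or lost to it; each vibration holds zero-point energy even at absolute zero, and the correction comes from how stiff the vibrations are on either side. Leaving the class aside and counting all 14,077 computed steps in which one molecule becomes another, none larger than 26 non-hydrogen atoms, the corrections centre on a median of 0.0 kcal/mol, with four in five between -0.9 kcal/mol and +1.8 kcal/mol; for a step whose class is not counted, that gives: the electronic reaction energy as it stands, margin 1.8 kcal/mol. Narrowed to this class (151 counted steps) the median correction is +0.6 kcal/mol and four in five fall between +0.3 kcal/mol and +0.8 kcal/mol; the step told here stands inside that range. To estimate the reaction energy with zero-point energy of a further step of this class, add 0.6 kcal/mol to its electronic reaction energy and allow 0.3 kcal/mol (how far that range reaches from its median); the margins told here describe the correction's spread, not the reaction energy's accuracy. Here the rule by the count of molecules leaves -21.5 kcal/mol as it stands, and the calculation gives -20.9 kcal/mol: a gap of 0.6 kcal/mol, inside that rule's margin of 1.8 kcal/mol. The class's rule on this step: -21.5 kcal/mol plus 0.6 kcal/mol gives -20.9 kcal/mol, which is the computed value to the tenth; on this step the class's rule is the closer of the two.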